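The forecaster could see the drawn structures, the list of bonds that change, and the level and medium that were to be used; it could see no energy, no length and no bond order. The reactant is `C/[C:4](O)=[C:6](\N)[CH:3]=[O:5]`. C4 carries a methyl and a hydroxy group, C6 carries an amino group, and C3 with O5 is the aldehyde attached to C6. The product is `C[C:4]1(O)[CH:3]2[O:5][C:6]21N`. In it C4-C3 forms and C6-O5 forms, so two three-membered rings appear that share the link between C3 and C6. The reacting atoms make up a ring of four.

From this the forecaster reasoned that the closure would lack any smooth cyclic stabilisation at the saddle point. It reasoned that the hydroxy and amino groups push electron density into a conjugated backbone from which the aldehyde pulls it, and it expected this delocalisation to be destroyed on the way to the cage. The forecaster concluded that the product should lie much above the reactant, and that the barrier should be very large. It expected the transition state to resemble the product, with the cage nearly closed. For the two new bonds the forecaster expected short distances, and it guessed that the carbon-oxygen contact would be the slightly shorter one because bonds to oxygen should be shorter and the carbonyl carbon should be the more electrophilic site.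

Geometry comes before energy. The saddle point located by the calculation has a single imaginary frequency of 406i cm-1, and it shows lengths of 1.65 Å for C4-C3 and 2.22 Å for C6-O5 at the transition state. For reference, the closed cage has C4-C3 measuring 1.51 Å at the product end of the path and C6-O5 measuring 1.48 Å. How far each bond has come needs a definition: charges are IAO charges and bond orders are Wiberg bond orders in the IAO basis, at B3LYP-D3(BJ)/def2-SVP. By this count C4-C3 stands at 78% of its change in bond order at the transition state, and C6-O5 stands at 21% of its change in bond order. For the pair as a whole, the two forming bonds have made 49% of their change in bond order on average. The motion across the saddle point is shared out in the same sense: C4-C3 makes up 85% of the stretching of the two forming bonds in the imaginary mode. As for the course of the reaction, the path runs in one stage, and along the path C4-C3 changes before C6-O5. The charges give O5 its own entry, for the calculation finds O5 with a charge of -0.43 e at the reactant end of the path and O5 with a charge of -0.60 e at the transition state.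

For the energies, energies are given in electronic energy at ωB97M-V/def2-TZVP//B3LYP-D3(BJ)/def2-SVP in the gas phase, unless something else is named, and a barrier is counted from the minimum at the reactant end of the path. The calculation gives a reaction energy of 59.5 kcal/mol in electronic energy between the minima at the two ends of the path at ωB97M-V/def2-TZVP//B3LYP-D3(BJ)/def2-SVP in the gas phase. The climb to the saddle point comes out as a barrier of 78.2 kcal/mol in electronic energy above the minimum at the reactant end of the path at ωB97M-V/def2-TZVP//B3LYP-D3(BJ)/def2-SVP in the gas phase.

The guesses can now be taken item by item. On the height: the blind forecast of 62.0 kcal/mol for the barrier in electronic energy above the minimum at the reactant end of the path at ωB97M-V/def2-TZVP//B3LYP-D3(BJ)/def2-SVP in the gas phase came out 16.2 kcal/mol too low. On the carbon-carbon contact: the blind forecast of 2.05 Å for C4-C3 at the transition state came out 0.40 Å too long. On the carbon-oxygen contact: the forecast of 1.95 Å for C6-O5 came out 0.27 Å too short. On the place of the saddle point along the path: the blind forecast that the transition state would be late does not hold: this is a central transition state.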